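A: The bonds, in `O=C(OCC)C1=C(S/C(C1=O)=C\c1ccc([N+](=O)[O-])c(OC[CH:6]=[CH2:8])[c:2]1)Nc1ccccc1>>C1(C(OCC)=O)=C(Nc2ccccc2)S/C(=C\c2ccc([N+](=O)[O-])c3OC[CH:6][CH2:8][c:2]32)C1=O`: C8-C2 forms, no drawn bond breaks, and C8-C6 drops to a single bond.

B: What sits on those atoms?

A: C2 is a ring carbon of the arene and carries the unpaired electron in the reactant. One neighbour bears the oxygen of the allyl group, the other the methine link to the sulfur ring. The nitro group stands on the carbon next to the oxygen-bearing one. C8 is the terminal methylene, bonded to C6, and C6 reaches that oxygen through one methylene. In the product C6 carries the unpaired electron.

B: And the class?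

A: What happens here is an attack of an aryl radical on an allyl group that makes a six-membered ring.

B: How close are C8 and C2 in the transition state, and how much has C8-C6 stretched there?

A: The calculation finds C8-C2 of length 2.32 Å at the transition state, beside a C8-C6 separation of 1.35 Å at the transition state.

B: What do the two minima show for these bonds?

A: For C8-C6 they give C8-C6 measuring 1.32 Å in the path's first minimum and C8-C6 measuring 1.48 Å at the product end. The new bond shows C8-C2 of length 1.51 Å at the path's product end.

B: How high is the barrier?

A: For the energies, gas-phase free energy (low modes treated after Grimme, 1 atm and 298 K) is meant, measured from the minimum at the start of the path. Both geometries and energies were computed with the neural network potential OrbMol v2. This step has a barrier of 5.8 kcal/mol. The path was traced from one starting conformer.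

B: And where does it finish?

A: The closure has a reaction energy that comes to -37.2 kcal/mol between the minima at either end. The potential was trained to match ωB97M-V/def2-TZVPD.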